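How high is the barrier of this step, when each kind of energy offers its own number?

Let us begin with the drawing: `CCC[C:1](=[O:8])[CH:9]=[C:6]=[O:3].C[C:5](C(F)(F)F)=[O:2]>>CCC[C:1]1=[CH:9][C:6](=[O:3])[O:2][C@:5](C)(C(F)(F)F)[O:8]1`. C1 bears the propyl group and the carbonyl oxygen O8. C9 sits between C1 and the ketene carbon C6, which carries O3. In the partner, C5 bears a methyl group and a trifluoromethyl group beside its carbonyl oxygen O2. Two bonds form, O8-C5 and C6-O2. The product is drawn with a six-membered ring. In the same step C1-C9 rises to a double bond, O8-C1 drops to a single bond, C9-C6 drops to a single bond, and C5-O2 drops to a single bond.

As drawn, from left to right, this step is a [4+2] cycloaddition of an alpha-oxoketene with a carbonyl compound to a 1,3-dioxin-4-one.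

The forecaster reasoned that the trifluoromethyl group would make C5 unusually electrophilic. That should lower the barrier compared with an ordinary ketone. The forecaster pictured one concerted transition state with an activated carbonyl partner. The forecaster judged the ketene unit high in energy, so its conversion into a ring carbonyl should release energy. It reasoned that reversal of such rings on heating would cap that release.

Before any energy, one convention: barriers are counted from the separated molecules; unless something else is named they are given in electronic energy, in the gas phase, at ωB97M-V/def2-TZVP//B3LYP-D3(BJ)/def2-SVP. For the bare electronic energy, the calculation arrives at a barrier in electronic energy above the separated molecules at ωB97M-V/def2-TZVP//B3LYP-D3(BJ)/def2-SVP in the gas phase that comes to 2.2 kcal/mol. The blind forecast of 12.0 kcal/mol for the barrier in electronic energy above the separated molecules at ωB97M-V/def2-TZVP//B3LYP-D3(BJ)/def2-SVP in the gas phase lies 9.8 kcal/mol over the calculated value.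

Zero-point energy is the next kind, and with it the step has a barrier in electronic energy with zero-point energy above the separated molecules at ωB97M-V/def2-TZVP//B3LYP-D3(BJ)/def2-SVP in the gas phase that comes to 4.2 kcal/mol. The enthalpy of activation is the heat content of the saddle point minus that of the separated molecules at a fixed temperature and pressure, counting electronic energy, zero-point energy, thermal energy and the pressure-volume term. Here the climb comes out as a barrier in enthalpy above the separated molecules at ωB97M-V/def2-TZVP//B3LYP-D3(BJ)/def2-SVP in the gas phase that comes to 3.4 kcal/mol.

Free energy with harmonic modes gives a barrier in free energy (harmonic, 1 atm) above the separated molecules at ωB97M-V/def2-TZVP//B3LYP-D3(BJ)/def2-SVP in the gas phase that comes to 18.6 kcal/mol. Keep that standard state and treat the low modes differently, and the saddle point stands at a barrier in free energy (low modes after Grimme, 1 atm) above the separated molecules at ωB97M-V/def2-TZVP//B3LYP-D3(BJ)/def2-SVP in the gas phase that comes to 19.0 kcal/mol. Now switch the standard state as well: the Grimme treatment yields a barrier in free energy (low modes after Grimme, 1 M) above the separated molecules at ωB97M-V/def2-TZVP//B3LYP-D3(BJ)/def2-SVP in the gas phase that comes to 17.1 kcal/mol. The harmonic treatment on that standard state yields a barrier in free energy (harmonic, 1 M) above the separated molecules at ωB97M-V/def2-TZVP//B3LYP-D3(BJ)/def2-SVP in the gas phase that comes to 16.7 kcal/mol.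

Where does the step lead? The path shows a -21.4 kcal/mol reaction energy in electronic energy between the minima at the two ends of the path at B3LYP-D3(BJ)/def2-SVP in the gas phase. The path also shows a -22.4 kcal/mol reaction energy in electronic energy between the minima at the two ends of the path at ωB97M-V/def2-TZVP//B3LYP-D3(BJ)/def2-SVP in the gas phase. The two sides show a -31.8 kcal/mol reaction energy in electronic energy between the separate, relaxed molecules of the two sides at ωB97M-V/def2-TZVP//B3LYP-D3(BJ)/def2-SVP in the gas phase. The blind forecast of -20.0 kcal/mol for the reaction energy in electronic energy between the separate, relaxed molecules of the two sides at ωB97M-V/def2-TZVP//B3LYP-D3(BJ)/def2-SVP in the gas phase lies 11.8 kcal/mol over the calculated value.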